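`COC(OC)[C@@:2]1(C)[CH2:9][O:5][C:3]1=O>>COC(OC)[C:2](C)=[CH2:9].O=[C:3]=[O:5]`

`C[C@@:2]1(C(F)(F)F)[CH2:9][O:5][C:3]1=O>>C[C:2](C(F)(F)F)=[CH2:9].O=[C:3]=[O:5]`

The two reactions drawn here belong to one class: read from left to right, each is a loss of carbon dioxide from a beta-lactone ([2+2] cycloreversion to an alkene).

What stays the same in the dimethoxymethyl member and the trifluoromethyl member is the ring and the way it opens. Each reactant is a four-membered ring of three carbons and one oxygen, with a carbonyl group as part of the ring. Around the ring the atoms run C2, C3, O5, C9 and back to C2: C3 is the carbonyl carbon, O5 the ring oxygen, C9 a methylene carbon, and C2 a quaternary carbon that bears a methyl group. In both reactions two bonds break, C2-C3 and C9-O5, and no bond forms between atoms that were unbonded. C2-C9 rises to a double bond, and O5-C3 rises to a double bond. The products of each reaction are carbon dioxide, which holds C3, O5 and the carbonyl oxygen, and an alkene with C9 as its methylene end and the methyl group on C2. The one group that is changed stands on C2, an atom that loses its bond to C3. The dimethoxymethyl member carries there a dimethoxymethyl group, a carbon bearing one hydrogen and two methoxy groups; the trifluoromethyl member carries a trifluoromethyl group, a carbon bearing three fluorines. Each group stays on C2 in the alkene.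

Each structure is the one optimised at B3LYP-D3(BJ)/def2-SVP, whatever the level of its energy; for either member a barrier is the height above the reactant at its lowest located minimum; two barriers that lie 1.0 kcal/mol or less apart count as too close to call; all barriers here are electronic energies in the gas phase.

At B3LYP-D3(BJ)/def2-SVP, the dimethoxymethyl member has a barrier of 38.7 kcal/mol and the trifluoromethyl member one of 40.2 kcal/mol; the dimethoxymethyl member's is the lower by 1.5 kcal/mol.

For the dimethoxymethyl member the barrier at ωB97M-V/def2-TZVP is 43.0 kcal/mol, for the trifluoromethyl member it is 44.1 kcal/mol, a gap of 1.1 kcal/mol with the dimethoxymethyl member as the lower.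

Between B3LYP-D3(BJ)/def2-SVP and ωB97M-V/def2-TZVP the two barriers move by +4.3 kcal/mol (the dimethoxymethyl member) and +3.9 kcal/mol (the trifluoromethyl member): the gap (the trifluoromethyl member's barrier less the dimethoxymethyl member's) goes from +1.5 kcal/mol to +1.1 kcal/mol and so moves by 0.4 kcal/mol.

Among 196 counted pairs that 106 reactions of the class form, the sizes of the moves have these medians: 6.1 kcal/mol for a barrier, 0.8 kcal/mol for a gap; for eight of ten gaps the move is 2.0 kcal/mol or less; the order that is called at B3LYP-D3(BJ)/def2-SVP, in 151 pairs, stands at ωB97M-V/def2-TZVP in 119, is turned round in 4 and is too close to call in 28; this pair is among those counted.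

As for a further pair of this class, the gap at ωB97M-V/def2-TZVP is estimated as the gap at B3LYP-D3(BJ)/def2-SVP, plus or minus 2.0 kcal/mol in eight cases of ten; the barriers themselves move at least twice as far: 6.1 kcal/mol in the median against 0.8 kcal/mol; how true either level is lies outside these numbers.

With 0.4 kcal/mol, the move of this pair's gap lies within the allowance of 2.0 kcal/mol; the order of the two holds, with the dimethoxymethyl member the lower at B3LYP-D3(BJ)/def2-SVP as at ωB97M-V/def2-TZVP.

How often such an estimate holds was counted on some computed cases of the class; for further cases it may hold less often.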